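Student: In `C[C@@H:7]1[O:5][C:9](=O)[NH:4][CH2:6]1>>[H]/[N:4]=[CH:6]/[CH2:7]C.O=[C:9]=[O:5]`, which bonds change, and how far has each come at the saddle point?

Tutor: Begin with the ring of six atoms in which everything happens: H6, C6, N4, C9, O5 and C7. Five of them are the atoms of the drawn ring in `C[C@@H:7]1[O:5][C:9](=O)[NH:4][CH2:6]1`; the sixth is H6, one of the hydrogens on C6. C7 carries the methyl group and the ring oxygen O5. C9 is the carbonyl carbon, held between O5 and N4. N4 keeps its own hydrogen on both sides of the arrow.

Now read the products, `[H]/[N:4]=[CH:6]/[CH2:7]C` and `O=[C:9]=[O:5]`. C7-O5 breaks and N4-C9 breaks, which cuts C9 and O5 out with the carbonyl oxygen. C6-H6 breaks and C7-H6 forms, a shift of hydrogen between neighbouring carbons. C6-N4 rises to a double bond, and C9-O5 rises to a double bond.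

That leaves open questions. How stretched are the two ring bonds at the saddle point? Where does H6 stand between its two carbons? Does O5 carry extra charge there?

For the geometry, the calculation gives lengths of 1.50 Å for C7-H6 and 1.23 Å for C6-H6 and 1.54 Å for N4-C9 and 2.40 Å for C7-O5 at the transition state. Set the two ring bonds beside their values on the reactant side: the calculation gives a C7-O5 distance of 1.43 Å in the reactant as the data set optimised it and an N4-C9 distance of 1.37 Å.

To turn lengths into shares of change we need a measure: the bond orders are of Wiberg's kind, in the IAO basis and the charges are IAO charges, at B3LYP-D3(BJ)/def2-SVP on the data set's geometries. For the two ring bonds the calculation finds that C7-O5 has made 81% of its change in bond order at the transition state, while N4-C9 has made 32% of its change in bond order. Put side by side, C7-O5 is further along than N4-C9 at the transition state. For the hydrogen the calculation finds that C7-H6 has made 31% of its change in bond order at the transition state, and C6-H6 has made 39% of its change in bond order. Across the four, the four forming and breaking bonds have made 46% of their change in bond order on average, and the saddle point is central.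

On the charge of the oxygen, the calculation gives a charge of -0.36 e on O5 in the reactant as the data set optimised it, against a charge of -0.56 e on O5 at the transition state.

Now the energies, with the convention said once: unless something else is named, an energy here is an electronic energy at ωB97X-D3/def2-TZVP in the gas phase, and a barrier is counted from the reactant as the data set optimised it. The energies at ωB97X-D3/def2-TZVP are those of the data set of Grambow, Pattanaik and Green; the set checked that the motion of the imaginary mode fits the bonds that change and reports no path followed down from the saddle point; bond orders, charges and any energy named at B3LYP-D3(BJ)/def2-SVP are ours, on the data set's geometries. How high is the climb? The calculation gives a barrier of 74.5 kcal/mol in electronic energy at ωB97X-D3/def2-TZVP in the gas phase (above the reactant as the data set optimised it). How do the two sides compare? The calculation gives a reaction energy of 4.6 kcal/mol in electronic energy at ωB97X-D3/def2-TZVP in the gas phase (between the two sides as the data set optimised them). For the way back, the calculation gives a reverse barrier of 69.9 kcal/mol in electronic energy at ωB97X-D3/def2-TZVP in the gas phase (above the products as the data set optimised them together, as one complex).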